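Take the reaction as drawn, `CC[CH:8]=[N+:3]=[N-:2].C[C:7]1=[C:5](C)C(=O)OC1=O>>CC[C@@H:8]1[N:3]=[N:2][C@@:5]2(C)C(=O)OC(=O)[C@@:7]12C`, and ask which bonds have to be made and broken between the labelled atoms. The step drawn here, read from left to right, is a 1,3-dipolar cycloaddition of a diazo compound to an alkene. C8-C7 and N2-C5 are the two bonds to make. Does anything have to break outright? No: what else you see is a change of bond order.

Who are the partners? The diazo compound carries its diazo group on C8, and C8 also bears an ethyl group and one hydrogen. Read along the chain: C8 is double-bonded to N3, which carries the formal plus charge, and N3 is double-bonded to N2, which carries the formal minus charge. The other partner is dimethylmaleic anhydride, a five-membered cyclic anhydride. Its carbon-carbon double bond joins the ring atoms C7 and C5, and each of these bears a methyl group and a ring carbonyl group. The two carbonyl carbons are linked through the ring oxygen.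

What changes along the existing bonds? C8-N3 drops to a single bond, and C7-C5 drops to a single bond. N3-N2 is drawn double on the left and on the right alike, and the formal charges on N3 and N2 are absent from the drawn product.

What is new in the product? A five-membered ring of C8, N3, N2, C5 and C7, which shares C7-C5 with the anhydride ring. C8, C5 and C7 are all saturated carbons there, and each is a stereocentre as drawn.

Counted from the separated molecules: electronic energies, gas phase, geometries from B3LYP-D3(BJ)/def2-SVP throughout. The barrier of this step: 11.7 kcal/mol at M06-2X/def2-TZVP; 9.9 kcal/mol at ωB97M-V/def2-TZVP; the move, -1.8 kcal/mol. That move has a median of -1.5 kcal/mol in its class (639 steps computed alike) and runs from -2.0 kcal/mol to -0.9 kcal/mol in eight of ten: this step lies inside that span. In eight of ten or more of these steps the class's median, added to the barrier at M06-2X/def2-TZVP, gave the barrier at ωB97M-V/def2-TZVP to within 0.6 kcal/mol: on a next step of the class computed alike allow for that much. For this step the sum is 10.2 kcal/mol and the barrier at ωB97M-V/def2-TZVP 9.9 kcal/mol: 0.3 kcal/mol apart, within the allowance; with nothing added the two barriers lie 1.8 kcal/mol apart; this step is itself among the 639 steps counted.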